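`COC(=O)C[C@@:7]1(c2ccccc2)[CH2:4][C:2](=O)[O:1]1`

Two bonds have to break in this step, and we write them at the top of the board: C4-C7 and O1-C2. Here is the reaction as drawn, with labels on the reacting atoms: `COC(=O)C[C@@:7]1(c2ccccc2)[CH2:4][C:2](=O)[O:1]1>>COC(=O)C[C:7](c1ccccc1)=[O:1].O=[C:2]=[CH2:4]`. Let us read the left side slowly. O1, C2, C4 and C7 make up a four-membered ring. C2 carries a carbonyl oxygen outside the ring, C4 is a methylene carbon, and C7 is a stereocentre that bears a phenyl ring and a methylene group linked to the methyl ester. The two bonds that break lie on opposite sides of this ring.

Now the right side. The ring is gone and we have two molecules. One holds C7 and O1, with the phenyl ring and the ester arm on C7. The other holds C2, C4 and the carbonyl oxygen that C2 carried on the left. In that molecule C4-C2 rises to a double bond, and in the other molecule C7-O1 rises to a double bond. The step drawn here, read from left to right, is a [2+2] cycloreversion of a beta-lactone to a ketene and a carbonyl compound.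

Two conventions go on the board next. The level is B3LYP-D3(BJ)/def2-SVP in the gas phase and the energies are given in electronic energy, unless something else is named; a barrier is counted from the minimum at the reactant end of the path. By bond order is meant the Wiberg bond order in the IAO basis. Along the path the bonds change in one stage.

We now walk the path from the reactant end. How long are C4-C7 and O1-C2 at a point on the climb, and what energy does that point have? 26% into the stretch of the path in which the bonds change, the electronic energy at B3LYP-D3(BJ)/def2-SVP in the gas phase stands at 34.0 kcal/mol above the minimum at the reactant end of the path; C4-C7 is 1.97 Å long (bond order 0.75), O1-C2 is 1.44 Å long (0.88).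

Where does the transition state lie? The transition state lies at 59% of the stretch of the path in which the bonds change.

How high does it stand? The calculation finds a barrier of 48.3 kcal/mol in electronic energy above the minimum at the reactant end of the path at B3LYP-D3(BJ)/def2-SVP in the gas phase. Beside it we place a barrier of 55.1 kcal/mol in electronic energy above the minimum at the reactant end of the path at ωB97M-V/def2-TZVP//B3LYP-D3(BJ)/def2-SVP in the gas phase.

How do C4-C7 and O1-C2 look at that point? 59% into the stretch of the path in which the bonds change, the electronic energy at B3LYP-D3(BJ)/def2-SVP in the gas phase stands at 48.3 kcal/mol above the minimum at the reactant end of the path; C4-C7 is 2.37 Å long (bond order 0.31), O1-C2 is 1.66 Å long (0.55). How far have the bond changes come, judged as a whole? Judged by how far the bond changes have come, the transition state is central.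

We keep our eyes on C4-C7 and O1-C2 as the path goes on. 97% into the stretch of the path in which the bonds change, the electronic energy at B3LYP-D3(BJ)/def2-SVP in the gas phase stands at 33.1 kcal/mol above the minimum at the reactant end of the path; C4-C7 is 2.69 Å long (bond order 0.03), O1-C2 is 2.17 Å long (0.09). At 97% of that stretch the path is not yet at its end: the energy there lies 13.8 kcal/mol above the minimum at the product end of the path. The calculation gives a reaction energy of 19.3 kcal/mol in electronic energy between the minima at the two ends of the path at B3LYP-D3(BJ)/def2-SVP in the gas phase.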